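I begin with the drawing: `CC(=O)[N-:1][N+:3](C)=[CH2:5].C[C:7]#[C:8]CC#N>>CC(=O)[N:1]1[N:3](C)[CH2:5][C:7](C)=[C:8]1CC#N`. N1 carries the acetyl group and a formal negative charge. N3, its neighbour, carries a methyl group and a formal positive charge. C5 is a methylene end, double-bonded to N3. On the alkyne, C7 bears a methyl group and C8 bears a cyanomethyl group. I commit to the bond changes next. C5-C7 forms, and N1-C8 forms. C5-N3 drops to a single bond. The triple bond between C7 and C8 is drawn as a double bond in the product. The drawn product holds a five-membered ring.

The step drawn here, read from left to right, is a 1,3-dipolar cycloaddition of an azomethine imine to an alkyne.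

Now I set down the reasoning of a forecaster who saw these structures. The forecaster reasoned that the methyl and cyanomethyl groups would give only limited orbital matching. It expected the acetyl group to draw the negative charge into the carbonyl. That should make N1 a poorer nucleophile and should raise the barrier. The forecaster reasoned that trading a triple bond and the dipole's pi system for two new sigma bonds would release a great deal of energy. It thought the lost charge delocalization would trim that gain.

Now I need an energy. Here is my convention: unless something else is named, an energy here is an electronic energy at ωB97M-V/def2-TZVP on geometries from B3LYP-D3(BJ)/def2-SVP in the gas phase and a barrier is counted from the separated molecules. The calculation gives a barrier of 11.9 kcal/mol at ωB97M-V/def2-TZVP//B3LYP-D3(BJ)/def2-SVP in the gas phase, in electronic energy, above the separated molecules. On the height of this climb, the blind forecast of 25.0 kcal/mol for the barrier in electronic energy above the separated molecules at ωB97M-V/def2-TZVP//B3LYP-D3(BJ)/def2-SVP in the gas phase came out 13.1 kcal/mol too high.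

I go on through the kinds of energy. With zero-point energy I reach a barrier of 13.2 kcal/mol at ωB97M-V/def2-TZVP//B3LYP-D3(BJ)/def2-SVP in the gas phase, in electronic energy with zero-point energy, above the separated molecules. The enthalpy of activation is the heat content of the saddle point minus that of the starting molecules, with vibrational and thermal energy counted in. For that kind I write down a barrier of 12.6 kcal/mol at ωB97M-V/def2-TZVP//B3LYP-D3(BJ)/def2-SVP in the gas phase, in enthalpy, above the separated molecules. Free energy is my next stop, and here I find a barrier of 26.9 kcal/mol at ωB97M-V/def2-TZVP//B3LYP-D3(BJ)/def2-SVP in the gas phase, in free energy (harmonic, 1 atm), above the separated molecules. The treatment of low modes comes after that, with a barrier of 27.1 kcal/mol at ωB97M-V/def2-TZVP//B3LYP-D3(BJ)/def2-SVP in the gas phase, in free energy (low modes after Grimme, 1 atm), above the separated molecules. The standard state is the last switch. The harmonic treatment there stands at a barrier of 25.0 kcal/mol at ωB97M-V/def2-TZVP//B3LYP-D3(BJ)/def2-SVP in the gas phase, in free energy (harmonic, 1 M), above the separated molecules. Low modes after Grimme give a barrier of 25.3 kcal/mol at ωB97M-V/def2-TZVP//B3LYP-D3(BJ)/def2-SVP in the gas phase, in free energy (low modes after Grimme, 1 M), above the separated molecules.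

Up to here my zero has been the separated molecules. Now I move it to the complex of the two partners. From that minimum I get a barrier of 21.8 kcal/mol at ωB97M-V/def2-TZVP//B3LYP-D3(BJ)/def2-SVP in the gas phase, in electronic energy, above the complex of the two partners. Free energy from the same zero stands at a barrier of 24.4 kcal/mol at ωB97M-V/def2-TZVP//B3LYP-D3(BJ)/def2-SVP in the gas phase, in free energy (harmonic, 1 atm), above the complex of the two partners.

Where does the step lead? The path ends with a -47.3 kcal/mol reaction energy at ωB97M-V/def2-TZVP//B3LYP-D3(BJ)/def2-SVP in the gas phase, in electronic energy, between the minima at the two ends of the path. The smaller basis gives a -46.0 kcal/mol reaction energy at B3LYP-D3(BJ)/def2-SVP in the gas phase, in electronic energy, between the minima at the two ends of the path. I also note a -64.3 kcal/mol reaction energy at ωB97M-V/def2-TZVP//B3LYP-D3(BJ)/def2-SVP in the gas phase, in electronic energy, between the separate, relaxed molecules of the two sides. The blind forecast of -46.0 kcal/mol for the reaction energy in electronic energy between the separate, relaxed molecules of the two sides at ωB97M-V/def2-TZVP//B3LYP-D3(BJ)/def2-SVP in the gas phase came out 18.3 kcal/mol too high.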